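I start at the reactant end, with every bond still as drawn. One partner is `CC(=O)[CH:7]=[N+:1]=[N-:5]`. It carries an acetyl group on C7, and C7 is joined to N1, which is joined to the terminal N5. The other partner is `CC(=O)[C:3]#[CH:9]`. Its triple bond runs between C3, which bears the second acetyl group, and C9, which bears only a hydrogen.

The product is `CC(=O)[C@@H:7]1[N:1]=[N:5][C:3](C(C)=O)=[CH:9]1`. I read off what must happen. C7-C9 forms. N5-C3 forms. That closes a ring out of C7, N1, N5, C3 and C9. Inside that ring C7-N1 drops to a single bond, and C9-C3 drops to a double bond. The reacting atoms form a ring of five atoms at the transition state. Both acetyl groups stay where they are.

Now my questions. Do the two new bonds change together or one after the other? Where on the path does the transition state lie? How high is the barrier?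

I need conventions before I read anything. On bonding, bond orders are Wiberg bond orders in the IAO basis. On energies, what follows is electronic energy at B3LYP-D3(BJ)/def2-SVP in the gas phase wherever nothing else is named, with each barrier counted from the complex of the two partners.

I step onto the path near its reactant end and look at the two gaps, carbon to carbon and nitrogen to carbon. 3% into the stretch of the path in which the bonds change, the electronic energy at B3LYP-D3(BJ)/def2-SVP in the gas phase stands at 9.4 kcal/mol above the complex of the two partners; C7-C9 is 2.49 Å long (bond order 0.09), N5-C3 is 2.68 Å long (0.04).

Next I want the top of the path. In the calculation, the transition state comes at 31% of the stretch of the path in which the bonds change. I look at the same two contacts there. 31% into the stretch of the path in which the bonds change, the electronic energy at B3LYP-D3(BJ)/def2-SVP in the gas phase stands at 17.2 kcal/mol above the complex of the two partners; C7-C9 is 2.08 Å long (bond order 0.38), N5-C3 is 2.43 Å long (0.22). That point gives me the climb: the computed path has a 17.2 kcal/mol barrier in electronic energy above the complex of the two partners at B3LYP-D3(BJ)/def2-SVP in the gas phase. A second energy evaluation on the same geometries yields an 18.5 kcal/mol barrier in electronic energy above the complex of the two partners at ωB97M-V/def2-TZVP//B3LYP-D3(BJ)/def2-SVP in the gas phase.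

The question of sequence is still open. I ask it of the whole path. As for the two new bonds, along the path C7-C9 changes before N5-C3. I pin that down with the midpoint of each bond. For the carbon-carbon contact, C7-C9 is half changed at 38% of the stretch of the path in which the bonds change. For the nitrogen-carbon contact, N5-C3 is half changed at 62% of that stretch. Does an intermediate sit between them? The computed profile says that the path runs in one stage.

What remains is the product end. I look at the ring once more, at the same two bonds, and at the energy. 97% into the stretch of the path in which the bonds change, the electronic energy at B3LYP-D3(BJ)/def2-SVP in the gas phase stands at 29.5 kcal/mol below the complex of the two partners; C7-C9 is 1.51 Å long (bond order 1.00), N5-C3 is 1.56 Å long (0.98).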